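On seeing the two structures, the forecaster thought of a cycloaddition in which a three-atom unit closes onto an alkene. For my own orientation before going on: partner A is `[CH2:7]=[N+:6](C)[N-:9]C(C)=O`, which bears N6, C7 and N9, and partner B is `C/[CH:8]=[CH:2]/[N+](=O)[O-]`, which bears C2 and C8. As drawn, C7 is a methylene end, N6 carries a methyl group and the formal positive charge, and N9 carries the formal negative charge and an acetyl group. On the alkene, C8 carries a methyl group and C2 carries the nitro group. C7-C8 forms and N9-C2 forms, which gives the five-membered ring of `CC(=O)N1[C@@H]([N+](=O)[O-])[C@H](C)CN1C`. The whole reaction with labels is `CC(=O)[N-:9][N+:6](C)=[CH2:7].C/[CH:8]=[CH:2]/[N+](=O)[O-]>>CC(=O)[N:9]1[N:6](C)[CH2:7][C@@H:8](C)[C@@H:2]1[N+](=O)[O-]`, and the shape of the saddle point studied is exo.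

Now the forecaster's reasoning. The forecaster mistook C7 for the more nucleophilic end of the three-atom unit, since it thought N9 was deactivated by the neighbouring acetyl carbonyl; in an azomethine imine like this one, the more nucleophilic end is the terminal nitrogen, N9. The forecaster pictured C8 as the electrophilic carbon of the alkene, and it reasoned that the nitro group would stabilise negative charge building up on C2. The bond at C7 should then be the more advanced of the two new bonds, and the bond at N9 was expected to stay the longer one. The forecaster reasoned that the methyl group on C8 would not invert that ordering. For the energy, the forecaster reasoned that the electronic part of the barrier should be low for such a pairing, and it expected the cost of making one molecule out of two to put the free energy barrier well above that. Long forming bonds and carbons only partly rehybridised should, the forecaster argued, mean a saddle point lying early on the way to the product.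

Then the calculation, geometry to start with. The optimised saddle point has a C7-C8 distance of 2.09 Å at the transition state. The forecast of 2.18 Å for C7-C8 is 0.09 Å longer than the calculated value and counts as a hit. The other new bond shows an N9-C2 distance of 2.35 Å. On this nitrogen-carbon contact: the forecast of 2.42 Å for N9-C2 is 0.07 Å longer than the calculated value and counts as a hit. For reference, the finished ring has a C7-C8 distance of 1.54 Å at the product end of the path and an N9-C2 distance of 1.42 Å.

How far have the bonds come at that point? A note on definitions: the bond orders are of Wiberg's kind, in the IAO basis and the charges are IAO charges, at B3LYP-D3(BJ)/def2-SVP. By that measure C7-C8 stands at 42% of its change in bond order at the transition state, and N9-C2 stands at 20% of its change in bond order. Averaged, the two forming bonds have made 31% of their change in bond order on average. As for where the saddle point lies, the blind forecast that the transition state would be early holds: the saddle point is early.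

Finally the energies. Convention for these notes: barriers are counted from the separated molecules; unless something else is named they are given in free energy (low modes after Grimme, 1 M), in the gas phase, at ωB97M-V/def2-TZVP//B3LYP-D3(BJ)/def2-SVP. In the breakdown of the electronic part, the 14.2 kcal/mol of electronic energy to distort partner A, the 9.7 kcal/mol of electronic energy to distort partner B and the electronic interaction energy of -22.5 kcal/mol between them add up to the barrier of 1.4 kcal/mol in electronic energy above the separated molecules at B3LYP-D3(BJ)/def2-SVP in the gas phase. With the thermal terms, the same small-basis method gives a 15.0 kcal/mol barrier in free energy (low modes after Grimme, 1 M) above the separated molecules at B3LYP-D3(BJ)/def2-SVP in the gas phase. The number to keep is a 22.9 kcal/mol barrier in free energy (low modes after Grimme, 1 M) above the separated molecules at ωB97M-V/def2-TZVP//B3LYP-D3(BJ)/def2-SVP in the gas phase. The blind forecast of 23.0 kcal/mol for the barrier in free energy (low modes after Grimme, 1 M) above the separated molecules at ωB97M-V/def2-TZVP//B3LYP-D3(BJ)/def2-SVP in the gas phase lies 0.1 kcal/mol over the calculated value and counts as a hit.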